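`C[C:8]([CH:4]=[CH2:6])=[CH2:5].O=C/[CH:2]=[CH:7]/C(F)(F)F`

Two bonds have to be made, and none has to be broken outright: C6-C7 forms, and C5-C2 forms. Three double bonds are given up in the same step: C6-C4 drops to a single bond, C8-C5 drops to a single bond, and C7-C2 drops to a single bond. C4-C8, drawn single in the starting diene, rises to a double bond.

The diene is isoprene, `C[C:8]([CH:4]=[CH2:6])=[CH2:5]`. Its four-carbon chain runs C5, C8, C4, C6, with a methylene end at C5 and another at C6. The methyl group sits on the inner carbon C8, and the other inner carbon, C4, carries one hydrogen. The second molecule is the alkene `O=C/[CH:2]=[CH:7]/C(F)(F)F`. Each of its two alkene carbons carries one hydrogen and one group: C2 bears the aldehyde group and C7 bears the trifluoromethyl group, and these two groups stand trans across the double bond. The reacting atoms form a ring of six atoms at the transition state, with the diene s-cis and the arrangement exo.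

The product is the cyclohexene `C[C:8]1=[CH:4][CH2:6][C@H:7](C(F)(F)F)[C@@H:2](C=O)[CH2:5]1`. Its six ring atoms run C8, C4, C6, C7, C2, C5. The ring double bond joins the two former inner carbons of the diene, and the methyl group stays on C8, at one end of that double bond. C6 and C5 are now ring methylene groups. The trifluoromethyl group stays on C7, the ring neighbour of C6, and the aldehyde group stays on C2, the ring neighbour of C5. C5 alone separates C2 from the methyl-bearing C8. C7 and C2 are adjacent ring carbons, each with one hydrogen, and each is a stereocentre as drawn. The aldehyde group and the three carbon-fluorine bonds are drawn the same on both sides of the reaction.

As drawn, this reaction is a Diels-Alder reaction; a card of that class is counted over 50 such reactions that we have computed ourselves, each with a path that joins its two ends; all of them are computed here along the path that puts the dienophile's carbonyl, cyano or nitro group exo (away from the diene's inner carbons) and places the carbon that bears it 1,3 to the diene's substituted carbon on the new ring, and pair a 2-substituted open-chain diene with an (E)-1,2-disubstituted alkene. The level is ωB97M-V/def2-TZVP//B3LYP-D3(BJ)/def2-SVP in the gas phase, the energies are electronic, and a barrier counts from the separated molecules. From 16.4 kcal/mol to 24.2 kcal/mol run the middle eight tenths of the card's barriers; the median of all is 19.4 kcal/mol. How far such an estimate carries, the members show: left out in turn and given the median of the others, they are missed by 2.6 kcal/mol on the mean; for 54% of them the estimate lies within two kcal/mol. For this reaction the estimate, the median of the other members, is 19.4 kcal/mol. The barrier from the calculation itself is 14.2 kcal/mol. Among the card's barriers this one lies under the lower end of the span that holds eight of ten. The estimate missed by 5.2 kcal/mol, too high; that is larger than the card's mean error of 2.6 kcal/mol. At the saddle point, for C6-C7 the card's middle eight tenths run from 2.07 Å to 2.18 Å, the card's estimate is 2.13 Å, the calculated length 2.10 Å; for C5-C2 the card's middle eight tenths run from 2.26 Å to 2.47 Å, the card's estimate is 2.38 Å, the calculated length 2.49 Å. As judged by how far its bonds have changed, the saddle point is early.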